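`Br[c:5]1[cH:2][cH:3]o[cH:4]1.COC(=O)[CH:8]=[CH2:7]`

Student: When someone quotes a barrier for this cycloaddition, how far does the number depend on the level it was taken at?

Tutor: Begin with the ring of six reacting atoms at the saddle point: C3, C2, C5 and C4 of the furan, C7 and C8 of the acrylate. The whole step is `Br[c:5]1[cH:2][cH:3]o[cH:4]1.COC(=O)[CH:8]=[CH2:7]>>COC(=O)[C@H:8]1[C@@H:3]2O[C@@H:4]([C:5](Br)=[CH:2]2)[CH2:7]1`. The bromofuran `Br[c:5]1[cH:2][cH:3]o[cH:4]1` carries its bromine on C5, and C3 and C4 are the two carbons next to the ring oxygen. In methyl acrylate, `COC(=O)[CH:8]=[CH2:7]`, the ester group stands on C8, and C7 is the methylene end. Reading the product `COC(=O)[C@H:8]1[C@@H:3]2O[C@@H:4]([C:5](Br)=[CH:2]2)[CH2:7]1`, C3-C8 forms and C4-C7 forms. C3-C2 drops to a single bond, C5-C4 drops to a single bond, and C8-C7 drops to a single bond. C2-C5 rises to a double bond, which still bears the bromine. The oxygen ends up as a bridge between C3 and C4. The transition state is the endo one, with the acrylate s-cis.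

Now to your question. The saddle point and the minima on both sides were optimised once; every other level is a single point on those structures. What does each level make of the climb, and what of the energy of the product side? A convention comes in before any number: the level is B3LYP-D3(BJ)/def2-SVP in the gas phase and the energies are given in electronic energy, unless something else is named; a barrier is counted from the separated molecules.

For the geometry's own level the calculation finds a barrier in electronic energy above the separated molecules at B3LYP-D3(BJ)/def2-SVP in the gas phase that comes to 12.2 kcal/mol. Across the step it has a reaction energy in electronic energy between the separate, relaxed molecules of the two sides at B3LYP-D3(BJ)/def2-SVP in the gas phase that comes to -13.2 kcal/mol.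

Take the next name in the row. Here we meet a barrier in electronic energy above the separated molecules at M06-2X/6-31G(d)//B3LYP-D3(BJ)/def2-SVP in the gas phase that comes to 13.0 kcal/mol. As for the shift, set against B3LYP-D3(BJ)/def2-SVP, M06-2X/6-31G(d)//B3LYP-D3(BJ)/def2-SVP moves the barrier, counted from the separated molecules, by 0.9 kcal/mol, which counts as about the same, both in electronic energy in the gas phase. The two sides are separated by a reaction energy in electronic energy between the separate, relaxed molecules of the two sides at M06-2X/6-31G(d)//B3LYP-D3(BJ)/def2-SVP in the gas phase that comes to -19.0 kcal/mol.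

Then come two levels that share a name and differ in basis set. With the one the geometry's level also uses, the result is a barrier in electronic energy above the separated molecules at PBE0-D3(BJ)/def2-SVP//B3LYP-D3(BJ)/def2-SVP in the gas phase that comes to 8.8 kcal/mol. Set against B3LYP-D3(BJ)/def2-SVP, PBE0-D3(BJ)/def2-SVP//B3LYP-D3(BJ)/def2-SVP lowers the barrier, counted from the separated molecules, by 3.4 kcal/mol, both in electronic energy in the gas phase. Beside it stands a reaction energy in electronic energy between the separate, relaxed molecules of the two sides at PBE0-D3(BJ)/def2-SVP//B3LYP-D3(BJ)/def2-SVP in the gas phase that comes to -22.2 kcal/mol.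

With the other basis set the same structures yield a barrier in electronic energy above the separated molecules at PBE0-D3(BJ)/def2-TZVP//B3LYP-D3(BJ)/def2-SVP in the gas phase that comes to 11.3 kcal/mol. For the step as a whole there is a reaction energy in electronic energy between the separate, relaxed molecules of the two sides at PBE0-D3(BJ)/def2-TZVP//B3LYP-D3(BJ)/def2-SVP in the gas phase that comes to -19.0 kcal/mol. And for the shift, set against B3LYP-D3(BJ)/def2-SVP, PBE0-D3(BJ)/def2-TZVP//B3LYP-D3(BJ)/def2-SVP moves the barrier, counted from the separated molecules, by 0.9 kcal/mol, which counts as about the same, both in electronic energy in the gas phase.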